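In `CC(C)c1cccc[n:4]1` the ring nitrogen N4 has a neighbouring ring carbon that carries an isopropyl group. In `C=C[CH2:8][Cl:7]` the methylene carbon C8 carries the chlorine Cl7 and a vinyl group. The reaction as drawn is `CC(C)c1cccc[n:4]1.C=C[CH2:8][Cl:7]>>C=C[CH2:8][n+:4]1ccccc1C(C)C.[Cl-:7]`. N4-C8 forms and C8-Cl7 breaks. The organic product has a formal positive charge on N4, and Cl7 leaves as chloride.

The step drawn here, read from left to right, is a Menshutkin-type alkylation of an azine at nitrogen by an alkyl halide.

What should the two groups next to the reacting atoms do to the climb? The forecaster reasoned that the vinyl group next to C8 would lower the barrier relative to a simple primary alkyl chloride. It expected the isopropyl group to obstruct the approach to the nitrogen and raise the barrier relative to a pyridine without that group. The forecaster concluded that the isopropyl effect would offset the vinyl help.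

And where should the step end? The forecaster reasoned that the polar medium would stabilise both the cation and the chloride. It expected the products to lie below the reactants. It thought that the isopropyl group would reduce that gain in the product.

How high is the saddle point? Unless something else is named, an energy here is an electronic energy at ωB97M-V/def2-TZVP on geometries from B3LYP-D3(BJ)/ma-def2-SVP (with p functions on hydrogen) in a conductor-like polarizable continuum model of acetonitrile, and a barrier is counted from the separated molecules; the geometries were optimised in that medium too. The calculation arrives at a barrier in electronic energy above the separated molecules at ωB97M-V/def2-TZVP//B3LYP-D3(BJ)/ma-def2-SVP (with p functions on hydrogen) in a conductor-like polarizable continuum model of acetonitrile that comes to 18.0 kcal/mol. On that height, the blind forecast of 22.0 kcal/mol for the barrier in electronic energy above the separated molecules at ωB97M-V/def2-TZVP//B3LYP-D3(BJ)/ma-def2-SVP (with p functions on hydrogen) in a conductor-like polarizable continuum model of acetonitrile came out 4.0 kcal/mol too high.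

Does that height stay put when the energy changes kind? The next kind along brings a barrier in electronic energy with zero-point energy above the separated molecules at ωB97M-V/def2-TZVP//B3LYP-D3(BJ)/ma-def2-SVP (with p functions on hydrogen) in a conductor-like polarizable continuum model of acetonitrile that comes to 18.5 kcal/mol. Going from electronic energy to electronic energy with zero-point energy at B3LYP-D3(BJ)/ma-def2-SVP (with p functions on hydrogen) in a conductor-like polarizable continuum model of acetonitrile moves the barrier, counted from the separated molecules, by 0.5 kcal/mol, which counts as about the same. One kind further stands a barrier in enthalpy above the separated molecules at ωB97M-V/def2-TZVP//B3LYP-D3(BJ)/ma-def2-SVP (with p functions on hydrogen) in a conductor-like polarizable continuum model of acetonitrile that comes to 18.8 kcal/mol. Going from electronic energy to enthalpy at B3LYP-D3(BJ)/ma-def2-SVP (with p functions on hydrogen) in a conductor-like polarizable continuum model of acetonitrile moves the barrier, counted from the separated molecules, by 0.8 kcal/mol, which counts as about the same.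

Free energy is the next question. The saddle point then carries a barrier in free energy (harmonic, 1 atm) above the separated molecules at ωB97M-V/def2-TZVP//B3LYP-D3(BJ)/ma-def2-SVP (with p functions on hydrogen) in a conductor-like polarizable continuum model of acetonitrile that comes to 29.6 kcal/mol. Going from electronic energy to free energy (harmonic, 1 atm) at B3LYP-D3(BJ)/ma-def2-SVP (with p functions on hydrogen) in a conductor-like polarizable continuum model of acetonitrile raises the barrier, counted from the separated molecules, by 11.6 kcal/mol.

What happens to the softest vibrations? The treatment of low modes after Grimme gives each vibration an entropy between that of a harmonic oscillator and that of a free rotor, closer to the rotor the softer the vibration, while zero-point energy and enthalpy stay harmonic. With that treatment the calculation reaches a barrier in free energy (low modes after Grimme, 1 atm) above the separated molecules at ωB97M-V/def2-TZVP//B3LYP-D3(BJ)/ma-def2-SVP (with p functions on hydrogen) in a conductor-like polarizable continuum model of acetonitrile that comes to 30.9 kcal/mol. Going from electronic energy to free energy (low modes after Grimme, 1 atm) at B3LYP-D3(BJ)/ma-def2-SVP (with p functions on hydrogen) in a conductor-like polarizable continuum model of acetonitrile raises the barrier, counted from the separated molecules, by 12.9 kcal/mol.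

Only the standard state remains. The harmonic route ends on a barrier in free energy (harmonic, 1 M) above the separated molecules at ωB97M-V/def2-TZVP//B3LYP-D3(BJ)/ma-def2-SVP (with p functions on hydrogen) in a conductor-like polarizable continuum model of acetonitrile that comes to 27.7 kcal/mol. Going from electronic energy to free energy (harmonic, 1 M) at B3LYP-D3(BJ)/ma-def2-SVP (with p functions on hydrogen) in a conductor-like polarizable continuum model of acetonitrile raises the barrier, counted from the separated molecules, by 9.7 kcal/mol. The route with low modes after Grimme ends on a barrier in free energy (low modes after Grimme, 1 M) above the separated molecules at ωB97M-V/def2-TZVP//B3LYP-D3(BJ)/ma-def2-SVP (with p functions on hydrogen) in a conductor-like polarizable continuum model of acetonitrile that comes to 29.0 kcal/mol. Going from electronic energy to free energy (low modes after Grimme, 1 M) at B3LYP-D3(BJ)/ma-def2-SVP (with p functions on hydrogen) in a conductor-like polarizable continuum model of acetonitrile raises the barrier, counted from the separated molecules, by 11.0 kcal/mol.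

What does the level of theory do to the same saddle point? Here the geometries stay fixed and only the method for the energy varies. The barrier in electronic energy above the separated molecules in a conductor-like polarizable continuum model of acetonitrile, always with the saddle point and the minima on both sides as optimised at B3LYP-D3(BJ)/ma-def2-SVP (with p functions on hydrogen), comes to 8.3 kcal/mol at B3LYP-D3(BJ)/ma-def2-SVP (with p functions on hydrogen), 11.7 kcal/mol at B3LYP-D3(BJ)/def2-TZVP, 15.9 kcal/mol at PBE0-D3(BJ)/def2-TZVP and 18.0 kcal/mol at ωB97M-V/def2-TZVP.

Where does the step lead? The end can be counted in two ways, from the minima at the ends of the path or from the separate molecules.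

The path ends with a reaction energy of -12.8 kcal/mol in electronic energy between the minima at the two ends of the path at ωB97M-V/def2-TZVP//B3LYP-D3(BJ)/ma-def2-SVP (with p functions on hydrogen) in a conductor-like polarizable continuum model of acetonitrile.

The same minima carry a reaction energy of -20.2 kcal/mol in electronic energy between the minima at the two ends of the path at B3LYP-D3(BJ)/ma-def2-SVP (with p functions on hydrogen) in a conductor-like polarizable continuum model of acetonitrile.

The separated species show a reaction energy of -11.3 kcal/mol in electronic energy between the separate, relaxed molecules of the two sides at ωB97M-V/def2-TZVP//B3LYP-D3(BJ)/ma-def2-SVP (with p functions on hydrogen) in a conductor-like polarizable continuum model of acetonitrile.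

The blind forecast of -6.0 kcal/mol for the reaction energy in electronic energy between the separate, relaxed molecules of the two sides at ωB97M-V/def2-TZVP//B3LYP-D3(BJ)/ma-def2-SVP (with p functions on hydrogen) in a conductor-like polarizable continuum model of acetonitrile came out 5.3 kcal/mol too high.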